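`C[c:8]1[c:1](O)o[cH:2][c:3]1N`

Student: If I swap the methyl group on the furan ring for an amino group, what happens to the ring closure?

Tutor: Start with the bonds. In both reactions C1-C2 forms, joining the two carbon atoms that flank the ring oxygen, and the product carries a three-membered ring of C1, C2 and that oxygen fused to a four-membered carbon ring. C1-C8 drops to a single bond. C3-C8 rises to a double bond. C3-C2 drops to a single bond. The methyl member reads `C[c:8]1[c:1](O)o[cH:2][c:3]1N>>C[C:8]1=[C:3](N)[CH:2]2O[C:1]21O` and the amino member reads `N[c:3]1[cH:2]o[c:1](O)[c:8]1N>>N[C:3]1=[C:8](N)[C:1]2(O)O[CH:2]21`.

Now locate the change. The varied group stands on C8. C8 takes no part in the new bond itself. It is the direct neighbour of C1, the hydroxyl-bearing carbon at one end of the new bond, and it belongs to two of the bonds whose order changes. Everything else, the amino group on C3 and the hydroxyl group on C1 included, stays as it is.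

That leaves three questions. How high is the barrier in each member? How close have C1 and C2 come at the saddle point? Where does the step end in energy?

For the energies a convention is needed: barriers are counted from the minimum at the reactant end of the path; unless something else is named they are given in electronic energy, in the gas phase, at ωB97M-V/def2-TZVP//B3LYP-D3(BJ)/def2-SVP. In the calculation, going from the methyl member to the amino member lowers the barrier in electronic energy above the minimum at the reactant end of the path at ωB97M-V/def2-TZVP//B3LYP-D3(BJ)/def2-SVP in the gas phase by 1.2 kcal/mol, from 78.3 kcal/mol to 77.1 kcal/mol.

Next comes the transition state. The bond to ask about is the new one, whose C1 end sits beside the varied position. The optimised saddle points are set side by side here: C1-C2 at the transition state of the methyl member, 1.85 Å, and that bond at the transition state of the amino member, 1.86 Å, are about the same. As for the place on the path, the transition state is central in both members.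

What remains is the end of the step, the bicyclic product `CC1=C(N)C2OC12O` against `NC1=C(N)C2(O)OC12`. Computed for both, the reaction energy in electronic energy between the minima at the two ends of the path at ωB97M-V/def2-TZVP//B3LYP-D3(BJ)/def2-SVP in the gas phase for the amino member, 54.6 kcal/mol, is lower than that for the methyl member, 56.1 kcal/mol.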